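The bonds to be made can be read off the labels in `c1coc(/[CH:5]=[CH:2]/[CH:8]=[CH:9]/COC[CH:7]=[CH2:4])n1>>c1coc([C@@H:5]2[CH2:4][C@H:7]3COC[C@@H:9]3[CH:8]=[CH:2]2)n1`: C9-C7 forms and C5-C4 forms. No bond is drawn as breaking outright. C9-C8, C2-C5 and C7-C4 each drop to a single bond, and C8-C2 rises to a double bond. The four carbons C5, C2, C8 and C9 make up a conjugated chain with the oxazole ring on C5. A short chain of carbon, oxygen and carbon ties C9 to C7, and C4 is the terminal carbon of the alkene.

As drawn, from left to right, this step is an intramolecular Diels-Alder reaction.

The product holds a six-membered carbon ring fused to a five-membered ring that contains the oxygen. At the saddle point the ring fusion is trans.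

Where does the geometry of that saddle point come from? It was optimised at B3LYP-D3(BJ)/def2-SVP, as were the minima on both sides, and every other level here is a single point on those geometries. Energies are given in electronic energy at B3LYP-D3(BJ)/def2-SVP in the gas phase and a barrier is counted from the reactant at its lowest located minimum, unless something else is named.

What does going to each other level do to the barrier? Two of the other levels carry the name B3LYP and use another basis set. One of them has no dispersion term in its name.

Set against B3LYP-D3(BJ)/def2-SVP, B3LYP/6-31G(d)//B3LYP-D3(BJ)/def2-SVP raises the barrier, counted from the reactant at its lowest located minimum, by 6.3 kcal/mol; both barriers are in electronic energy in the gas phase.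

The second of the pair has the dispersion term. Set against B3LYP-D3(BJ)/def2-SVP, B3LYP-D3(BJ)/6-31G(d)//B3LYP-D3(BJ)/def2-SVP moves the barrier, counted from the reactant at its lowest located minimum, by 0.7 kcal/mol: the two values count as about the same; both barriers are in electronic energy in the gas phase.

The next level keeps the basis set of the geometry's own level and changes the functional. Set against B3LYP-D3(BJ)/def2-SVP, PBE0-D3(BJ)/def2-SVP//B3LYP-D3(BJ)/def2-SVP lowers the barrier, counted from the reactant at its lowest located minimum, by 2.7 kcal/mol; both barriers are in electronic energy in the gas phase.

The last one changes both functional and basis set. Set against B3LYP-D3(BJ)/def2-SVP, ωB97X-D/6-311+G(d,p)//B3LYP-D3(BJ)/def2-SVP raises the barrier, counted from the reactant at its lowest located minimum, by 4.0 kcal/mol; both barriers are in electronic energy in the gas phase.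

How high, then, is the barrier itself at each level? The calculation starts from a barrier that comes to 22.5 kcal/mol in electronic energy above the reactant at its lowest located minimum at B3LYP-D3(BJ)/def2-SVP in the gas phase. The first single point gives a barrier that comes to 28.8 kcal/mol in electronic energy above the reactant at its lowest located minimum at B3LYP/6-31G(d)//B3LYP-D3(BJ)/def2-SVP in the gas phase. Its partner on the same basis set has a barrier that comes to 21.8 kcal/mol in electronic energy above the reactant at its lowest located minimum at B3LYP-D3(BJ)/6-31G(d)//B3LYP-D3(BJ)/def2-SVP in the gas phase. The third single point comes out with a barrier that comes to 19.8 kcal/mol in electronic energy above the reactant at its lowest located minimum at PBE0-D3(BJ)/def2-SVP//B3LYP-D3(BJ)/def2-SVP in the gas phase. The fourth gives a barrier that comes to 26.5 kcal/mol in electronic energy above the reactant at its lowest located minimum at ωB97X-D/6-311+G(d,p)//B3LYP-D3(BJ)/def2-SVP in the gas phase.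

What lies between the two ends of the step, reactant and product, at the same levels? The geometry's own level has a reaction energy that comes to -26.3 kcal/mol in electronic energy between the reactant and the product, each at its lowest located minimum at B3LYP-D3(BJ)/def2-SVP in the gas phase. The first single point gives a reaction energy that comes to -20.2 kcal/mol in electronic energy between the reactant and the product, each at its lowest located minimum at B3LYP/6-31G(d)//B3LYP-D3(BJ)/def2-SVP in the gas phase. The second has a reaction energy that comes to -26.6 kcal/mol in electronic energy between the reactant and the product, each at its lowest located minimum at B3LYP-D3(BJ)/6-31G(d)//B3LYP-D3(BJ)/def2-SVP in the gas phase. The third comes out with a reaction energy that comes to -37.2 kcal/mol in electronic energy between the reactant and the product, each at its lowest located minimum at PBE0-D3(BJ)/def2-SVP//B3LYP-D3(BJ)/def2-SVP in the gas phase. The fourth gives a reaction energy that comes to -32.4 kcal/mol in electronic energy between the reactant and the product, each at its lowest located minimum at ωB97X-D/6-311+G(d,p)//B3LYP-D3(BJ)/def2-SVP in the gas phase.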